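To get from one side to the other of `COC(=O)C[N+:1](=[CH2:9])[O-:2].O=C1OC[CH:6]=[CH:3]1>>COC(=O)C[N:1]1[CH2:9][C@H:3]2C(=O)OC[C@H:6]2[O:2]1`, two bonds have to be made, C9-C3 and O2-C6, and no bond has to be cut outright. The step drawn here, read from left to right, is a 1,3-dipolar cycloaddition of a nitrone to an alkene. On the left stand two molecules. The nitrone `[CH2:9]=[N+:1]([O-:2])CC(=O)OC` is an open chain: N1 carries a formal plus charge and a double bond to the methylene end C9, O2 is bonded to N1 and carries the formal minus charge, and the third substituent on N1 is a methylene group bearing a methyl ester. The alkene `O=C1[CH:3]=[CH:6]CO1` is a five-membered unsaturated lactone whose ring double bond runs between C3 and C6. C3 is the alkene carbon attached to the lactone carbonyl; C6 is the alkene carbon attached to the ring methylene that leads to the ring oxygen. Each alkene carbon carries one hydrogen, and C9 carries two. On the right stands one molecule, `COC(=O)C[N:1]1[CH2:9][C@H:3]2C(=O)OC[C@H:6]2[O:2]1`. C9-N1 drops to a single bond, and C3-C6 drops to a single bond. The formal charges on N1 and O2 are gone. N1, C9, C3, C6 and O2 make a new five-membered ring, fused to the lactone through C3-C6, and C3 and C6 are drawn as stereocentres with a set configuration. A reaction energy here is the product side's energy less the reactant side's, taken between the separate, relaxed molecules of the two sides; throughout this class two molecules become one; everything here is at B3LYP-D3(BJ)/def2-SVP in the gas phase, the geometries and harmonic frequencies too; free energies are for ideal gases at 298.15 K, each species at 1 atm. This step has an electronic reaction energy of -33.7 kcal/mol; in free energy it stands at -16.4 kcal/mol: a correction of +17.3 kcal/mol. The entropy term alone comes to +14.2 kcal/mol: the product is one molecule where two moved and turned freely, and that motion is now vibration; the remaining +3.1 kcal/mol of the correction comes from zero-point energy and thermal enthalpy. Taking every class together, over 22,021 computed steps in which two molecules become one, none larger than 28 non-hydrogen atoms, the corrections have their median at +18.1 kcal/mol; +16.1 kcal/mol to +19.7 kcal/mol holds four in five; without a class to go by, the estimate is the electronic reaction energy plus 18.1 kcal/mol, give or take 2.0 kcal/mol. That margin comes from the classes counted, most of them cycloadditions, and does not hold for every class: many steps that join two molecules add only about 15 kcal/mol. Narrowed to this class (493 counted steps) the median correction is +17.5 kcal/mol and four in five fall between +16.6 kcal/mol and +18.5 kcal/mol; the step told here stands inside that range. To estimate the reaction energy in free energy of a further step of this class, add 17.5 kcal/mol to its electronic reaction energy and allow 1.0 kcal/mol (how far that range reaches from its median); both margins are on the correction between the two kinds of energy, neither on the level's own error. Worked on this step, the rule by the count of molecules gives -15.6 kcal/mol; computed: -16.4 kcal/mol; 0.8 kcal/mol apart, inside the count's margin of 2.0 kcal/mol. The class's rule on this step: -33.7 kcal/mol plus 17.5 kcal/mol gives -16.2 kcal/mol, 0.2 kcal/mol from the computed -16.4 kcal/mol, inside the class's margin of 1.0 kcal/mol; of the two the class's rule lands nearer.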